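`O=c1o[cH:1][cH:6][cH:3][c:7]1C(F)(F)F.c1ccc([C:8]#[CH:9])nc1`

The bonds to be made are C7-C8 and C1-C9, read off the reaction `O=c1o[cH:1][cH:6][cH:3][c:7]1C(F)(F)F.c1ccc([C:8]#[CH:9])nc1>>O=C1O[C@@H:1]2[CH:6]=[CH:3][C@@:7]1(C(F)(F)F)[C:8](c1ccccn1)=[CH:9]2`. C7 carries the trifluoromethyl group and stands next to the carbonyl carbon, C1 is bonded to the ring oxygen, C8 carries the pyridine ring, and C9 is the terminal alkyne carbon. Two bonds form and none breaks. With the pyrone ring drawn with localised double bonds, C6-C1 drops to a single bond, C7-C3 drops to a single bond, and C3-C6 rises to a double bond. C8-C9 is drawn triple on the left and double on the right. The step drawn here, read from left to right, is a Diels-Alder reaction of a 2-pyrone with an alkyne. How high is the saddle point between these two ends? And how far does that number move when the kind of energy, the level of theory or the medium is changed?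

The level is ωB97M-V/def2-TZVP//B3LYP-D3(BJ)/def2-SVP in the gas phase and the energies are given in electronic energy, unless something else is named; a barrier is counted from the separated molecules. The bare electronic energy gives a barrier of 22.7 kcal/mol in electronic energy above the separated molecules at ωB97M-V/def2-TZVP//B3LYP-D3(BJ)/def2-SVP in the gas phase. Next comes a barrier of 23.2 kcal/mol in electronic energy with zero-point energy above the separated molecules at ωB97M-V/def2-TZVP//B3LYP-D3(BJ)/def2-SVP in the gas phase. The enthalpy of activation is the enthalpy difference between the saddle point and the separated molecules, that is, the electronic energy difference corrected for zero-point and thermal energy and for the pressure-volume term. For this step the calculation has a barrier of 22.8 kcal/mol in enthalpy above the separated molecules at ωB97M-V/def2-TZVP//B3LYP-D3(BJ)/def2-SVP in the gas phase. The next kind of energy brings a barrier of 36.7 kcal/mol in free energy (harmonic, 1 atm) above the separated molecules at ωB97M-V/def2-TZVP//B3LYP-D3(BJ)/def2-SVP in the gas phase. The low modes, treated after Grimme, give a barrier of 37.6 kcal/mol in free energy (low modes after Grimme, 1 atm) above the separated molecules at ωB97M-V/def2-TZVP//B3LYP-D3(BJ)/def2-SVP in the gas phase. The standard state is the remaining choice on this line, with a barrier of 34.8 kcal/mol in free energy (harmonic, 1 M) above the separated molecules at ωB97M-V/def2-TZVP//B3LYP-D3(BJ)/def2-SVP in the gas phase and a barrier of 35.7 kcal/mol in free energy (low modes after Grimme, 1 M) above the separated molecules at ωB97M-V/def2-TZVP//B3LYP-D3(BJ)/def2-SVP in the gas phase.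

The geometries now stay fixed while the energy is evaluated anew. The barrier in electronic energy above the separated molecules in the gas phase, always with the saddle point and the minima on both sides as optimised at B3LYP-D3(BJ)/def2-SVP, comes to 14.2 kcal/mol at B3LYP-D3(BJ)/def2-SVP, 22.7 kcal/mol at M06-2X/def2-TZVP, 21.4 kcal/mol at ωB97X-D/6-311+G(d,p), 19.5 kcal/mol at ωB97X-D/def2-SVP and 22.7 kcal/mol at ωB97M-V/def2-TZVP. Taken one at a time, set against B3LYP-D3(BJ)/def2-SVP, M06-2X/def2-TZVP//B3LYP-D3(BJ)/def2-SVP raises the barrier, counted from the separated molecules, by 8.5 kcal/mol, both in electronic energy in the gas phase. In the same comparison, set against B3LYP-D3(BJ)/def2-SVP, ωB97X-D/6-311+G(d,p)//B3LYP-D3(BJ)/def2-SVP raises the barrier, counted from the separated molecules, by 7.2 kcal/mol, both in electronic energy in the gas phase, and set against B3LYP-D3(BJ)/def2-SVP, ωB97X-D/def2-SVP//B3LYP-D3(BJ)/def2-SVP raises the barrier, counted from the separated molecules, by 5.3 kcal/mol, both in electronic energy in the gas phase.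

The medium is the remaining variable, and four continuum models enter here. For the polar pair, going from the gas phase to a conductor-like polarizable continuum model of acetonitrile at B3LYP-D3(BJ)/def2-SVP, in electronic energy, raises the barrier, counted from the separated molecules, by 1.6 kcal/mol, and going from the gas phase to the SMD (solvation model based on density) continuum model of acetonitrile at B3LYP-D3(BJ)/def2-SVP, in electronic energy, moves the barrier, counted from the separated molecules, by 0.9 kcal/mol, which counts as about the same. For the other pair, going from the gas phase to a conductor-like polarizable continuum model of toluene at B3LYP-D3(BJ)/def2-SVP, in electronic energy, moves the barrier, counted from the separated molecules, by 0.9 kcal/mol, which counts as about the same, and going from the gas phase to the SMD (solvation model based on density) continuum model of toluene at B3LYP-D3(BJ)/def2-SVP, in electronic energy, moves the barrier, counted from the separated molecules, by 0.5 kcal/mol, which counts as about the same.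

The step ends with a reaction energy of -31.3 kcal/mol in electronic energy between the minima at the two ends of the path at ωB97M-V/def2-TZVP//B3LYP-D3(BJ)/def2-SVP in the gas phase. The calculation also finds a reaction energy of -26.9 kcal/mol in electronic energy between the minima at the two ends of the path at B3LYP-D3(BJ)/def2-SVP in the gas phase.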